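`CC[N:2]=[N+:7]=[N-:1].CCOC(=O)C[C:8]#[CH:9]`

On the azide, N2 carries the ethyl group, N7 is the central nitrogen with the formal positive charge, and N1 is the terminal nitrogen with the formal negative charge. On the alkyne, C9 carries a hydrogen, and C8 carries a methylene group that leads on to the ester group. The reaction as drawn is `CC[N:2]=[N+:7]=[N-:1].CCOC(=O)C[C:8]#[CH:9]>>CCOC(=O)C[c:8]1[n:1][n:7][n:2](CC)[cH:9]1`.

As drawn, from left to right, this step is a 1,3-dipolar cycloaddition of an azide to an alkyne.

Two bonds form, N2-C9 and N1-C8, and a ring of five atoms closes. The ethyl group on N2 stands next to C9, and the ester side chain stands on C8.

What would a reader of these structures foresee? The forecaster reasoned that the ethyl group would do little electronically. It reasoned that the methylene spacer would keep the ester group out of conjugation with the triple bond. The forecaster judged the alkyne to be essentially unactivated. The forecaster expected a thermal cost because the azide would bend and the alkyne would distort while the new sigma bonds formed. It expected the change of pi bonds into sigma bonds to release energy.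

How high is the barrier, then? Unless something else is named, barriers are counted from the separated molecules and given in electronic energy, in the gas phase, at ωB97M-V/def2-TZVP//B3LYP-D3(BJ)/def2-SVP. The climb to the saddle point comes to a 19.2 kcal/mol barrier at ωB97M-V/def2-TZVP//B3LYP-D3(BJ)/def2-SVP in the gas phase, in electronic energy, above the separated molecules. The blind forecast of 24.0 kcal/mol for the barrier in electronic energy above the separated molecules at ωB97M-V/def2-TZVP//B3LYP-D3(BJ)/def2-SVP in the gas phase proved 4.8 kcal/mol too high.

What does the kind of energy do to that number? Next in line stands a 19.9 kcal/mol barrier at ωB97M-V/def2-TZVP//B3LYP-D3(BJ)/def2-SVP in the gas phase, in electronic energy with zero-point energy, above the separated molecules.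

The enthalpy of activation is the heat content of the saddle point minus that of the starting molecules, with zero-point and thermal energy included. The calculation places it at a 19.6 kcal/mol barrier at ωB97M-V/def2-TZVP//B3LYP-D3(BJ)/def2-SVP in the gas phase, in enthalpy, above the separated molecules.

Free energy comes next, with a 31.3 kcal/mol barrier at ωB97M-V/def2-TZVP//B3LYP-D3(BJ)/def2-SVP in the gas phase, in free energy (harmonic, 1 atm), above the separated molecules. A change of standard state brings a 29.4 kcal/mol barrier at ωB97M-V/def2-TZVP//B3LYP-D3(BJ)/def2-SVP in the gas phase, in free energy (harmonic, 1 M), above the separated molecules. The treatment of the low modes brings a 32.7 kcal/mol barrier at ωB97M-V/def2-TZVP//B3LYP-D3(BJ)/def2-SVP in the gas phase, in free energy (low modes after Grimme, 1 atm), above the separated molecules. That treatment at the other standard state brings a 30.8 kcal/mol barrier at ωB97M-V/def2-TZVP//B3LYP-D3(BJ)/def2-SVP in the gas phase, in free energy (low modes after Grimme, 1 M), above the separated molecules.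

From where is the climb counted? The two partners also form a complex at the reactant end of the path, and that minimum yields a 24.3 kcal/mol barrier at ωB97M-V/def2-TZVP//B3LYP-D3(BJ)/def2-SVP in the gas phase, in electronic energy, above the complex of the two partners. The same zero yields a 24.6 kcal/mol barrier at ωB97M-V/def2-TZVP//B3LYP-D3(BJ)/def2-SVP in the gas phase, in free energy (low modes after Grimme, 1 atm), above the complex of the two partners. Counted from the complex of the two partners the barrier in electronic energy at B3LYP-D3(BJ)/def2-SVP in the gas phase is 7.5 kcal/mol higher than counted from the separated molecules. One caution: in a basis of this size each partner borrows the other's basis functions once the two are close, which lowers the complex and the transition state by a few kcal/mol against the separated molecules (basis-set superposition).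

Where does the step lead? The blind forecast of -52.0 kcal/mol for the reaction energy in electronic energy between the separate, relaxed molecules of the two sides at ωB97M-V/def2-TZVP//B3LYP-D3(BJ)/def2-SVP in the gas phase proved 26.3 kcal/mol too high. The step has a -78.3 kcal/mol reaction energy at ωB97M-V/def2-TZVP//B3LYP-D3(BJ)/def2-SVP in the gas phase, in electronic energy, between the separate, relaxed molecules of the two sides. The path shows a -71.7 kcal/mol reaction energy at ωB97M-V/def2-TZVP//B3LYP-D3(BJ)/def2-SVP in the gas phase, in electronic energy, between the minima at the two ends of the path. The same path carries a -69.3 kcal/mol reaction energy at B3LYP-D3(BJ)/def2-SVP in the gas phase, in electronic energy, between the minima at the two ends of the path.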